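A: Take the ring of five reacting atoms at the saddle point of `C[S@:9]([CH2:5][C:8](c1cccc(C(F)(F)F)c1)=[CH2:7])=[O:1]>>C[S:9][O:1][CH2:7][C:8](c1cccc(C(F)(F)F)c1)=[CH2:5]`: S9, O1, C7, C8 and C5.

B: Which bonds change in that ring?

A: Read the two sides. On the left, S9 carries a methyl group, C5 and a double bond to O1, while C8 bears the aryl ring with its trifluoromethyl group and a double bond to C7. On the right, O1 stands between S9 and C7, and C8 has its double bond to C5. So C7-O1 forms and C5-S9 breaks. C8-C5 rises to a double bond, C7-C8 drops to a single bond, and S9-O1 drops to a single bond.

B: What class of step is that?

A: The step drawn here, read from left to right, is a [2,3]-sigmatropic rearrangement of an allylic sulfoxide or selenoxide (the Mislow-Evans type).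

B: Where do the structures come from?

A: The saddle point and the minima on both sides were optimised at B3LYP-D3(BJ)/def2-SVP. Every other level here is a single point on those geometries.

B: Then two questions are open. How high is the saddle point at the geometry's own level, and how far does that number differ at each other level?

A: The level is B3LYP-D3(BJ)/def2-SVP in the gas phase, the energies are given in electronic energy and a barrier is counted from the reactant at its lowest located minimum, unless something else is named. The calculation finds a barrier of 13.1 kcal/mol in electronic energy above the reactant at its lowest located minimum at B3LYP-D3(BJ)/def2-SVP in the gas phase. The step as a whole has a reaction energy that comes to -9.8 kcal/mol in electronic energy between the reactant and the product, each at its lowest located minimum at B3LYP-D3(BJ)/def2-SVP in the gas phase.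

B: Take PBE0-D3(BJ)/def2-SVP next. What stands there for the saddle point and for the product?

A: Single points on those geometries give a barrier of 16.4 kcal/mol in electronic energy above the reactant at its lowest located minimum at PBE0-D3(BJ)/def2-SVP//B3LYP-D3(BJ)/def2-SVP in the gas phase. For the whole step there is a reaction energy that comes to -8.3 kcal/mol in electronic energy between the reactant and the product, each at its lowest located minimum at PBE0-D3(BJ)/def2-SVP//B3LYP-D3(BJ)/def2-SVP in the gas phase. From B3LYP-D3(BJ)/def2-SVP to PBE0-D3(BJ)/def2-SVP//B3LYP-D3(BJ)/def2-SVP the barrier, counted from the reactant at its lowest located minimum, rises by 3.3 kcal/mol; both barriers are in electronic energy in the gas phase.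

B: And ωB97X-D/6-311+G(d,p), where both the functional and the basis set differ from those of the geometry's own level?

A: Single points on the same geometries come to a barrier of 21.3 kcal/mol in electronic energy above the reactant at its lowest located minimum at ωB97X-D/6-311+G(d,p)//B3LYP-D3(BJ)/def2-SVP in the gas phase. The whole step has a reaction energy that comes to -5.7 kcal/mol in electronic energy between the reactant and the product, each at its lowest located minimum at ωB97X-D/6-311+G(d,p)//B3LYP-D3(BJ)/def2-SVP in the gas phase. From B3LYP-D3(BJ)/def2-SVP to ωB97X-D/6-311+G(d,p)//B3LYP-D3(BJ)/def2-SVP the barrier, counted from the reactant at its lowest located minimum, rises by 8.2 kcal/mol; both barriers are in electronic energy in the gas phase. Outside that comparison, ωB97M-V/def2-TZVP, which benchmarks usually find more accurate, gives this step a barrier of 25.4 kcal/mol and a reaction energy of +1.2 kcal/mol on the same geometries. In solution an allylic sulfoxide is as a rule more stable than its sulfenate, so that rearrangement usually runs slightly uphill.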